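Cyanomethyl member: `[N-:9]=[N+:6]=[O:7].C[C:3](CC#N)=[CH2:8]>>C[C@:3]1(CC#N)[N:9]=[N:6][O:7][CH2:8]1`. Propanoyl member: `[N-:9]=[N+:6]=[O:7].CCC(=O)[C:3](C)=[CH2:8]>>CCC(=O)[C@@:3]1(C)[N:9]=[N:6][O:7][CH2:8]1`.

The two reactions shown share their class: either one, taken from left to right as drawn, is a 1,3-dipolar cycloaddition of nitrous oxide to an alkene.

Same in both: the left-hand side holds two separate molecules, nitrous oxide, a chain N9, N6, O7, and an alkene with a terminal methylene C8 double-bonded to C3, where C3 also carries a methyl group. The right-hand side holds one molecule, a five-membered ring running C3, N9, N6, O7, C8 and back to C3. Two bonds form, O7-C8 and N9-C3; the right-hand side has these and the left-hand side lacks them. O7-N6 drops to a single bond, and C8-C3 drops to a single bond. The formal charges on N9 and N6 are gone as well. The one changed group sits on C3: cyanomethyl in the cyanomethyl member, attached through its methylene carbon, which bears the cyano group; propanoyl in the propanoyl member, attached through its carbonyl carbon. C3 is itself an atom whose bonds change, so on the left-hand side of each member the group stands directly on a reacting atom. On the right-hand side it stands on that same atom, now a ring carbon bonded to N9 and C8, and outside the ring.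

Which member has the lower, that is the more negative, reaction energy is said only for differences above 1.0 kcal/mol; for both members the reaction energy is taken between the separate, relaxed molecules of the two sides, right-hand side less left-hand side; reactants and products keep the structures optimised at B3LYP-D3(BJ)/def2-SVP, where their harmonic frequencies are computed as well; the reaction energies compared come from the single level B3LYP-D3(BJ)/def2-SVP, for the gas phase; a molecule's zero-point-corrected energy takes in, beside the electronic energy, the energy that its harmonic vibrations keep at absolute zero.

The cyanomethyl member's reaction energy in electronic energy amounts to -6.8 kcal/mol, the propanoyl member's to -5.1 kcal/mol, so that the cyanomethyl member lies 1.7 kcal/mol lower.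

In the zero-point-corrected energy the reaction energy of the cyanomethyl member is -3.7 kcal/mol and that of the propanoyl member -2.3 kcal/mol; the two differ by 1.4 kcal/mol, with the cyanomethyl member the lower.

The difference, the propanoyl member's reaction energy less the cyanomethyl member's, is itself a reaction energy: that of a formal exchange, the propanoyl member's reaction run forwards and the cyanomethyl member's run backwards.

From electronic energy to the zero-point-corrected energy, +3.1 kcal/mol is the shift of the cyanomethyl member's reaction energy and +2.8 kcal/mol that of the propanoyl member's; the difference reads +1.7 kcal/mol in electronic energy and +1.4 kcal/mol in the zero-point-corrected energy and so changes by 0.3 kcal/mol.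

In this class, where 242 pairs of 211 reactions are counted, signs aside, the median is 3.2 kcal/mol for a reaction energy's shift and 0.2 kcal/mol for a difference's change, and 0.3 kcal/mol bounds the change in eight pairs out of ten; 177 pairs can be ranked in electronic energy, and in the zero-point-corrected energy the ranking is unchanged in 172, reversed in none and lost, as too close, in 5; this pair is one of the pairs counted for the class.

On a further pair from this class, the difference in the zero-point-corrected energy can be put equal to the one in electronic energy, a rule that is off by 0.3 kcal/mol or less eight times out of ten; in 172 of the 177 ranked pairs the lower member stays the same; a difference changes by 0.2 kcal/mol in the median, a reaction energy on its own shifts by 3.2 kcal/mol: at least twice as much; the accuracy of the harmonic treatment is not what these counts test.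

For this pair the rule is off by 0.3 kcal/mol, a miss within the 0.3 kcal/mol that covers eight pairs in ten; and the cyanomethyl member keeps the lower reaction energy from electronic energy to the zero-point-corrected energy.

How often such an estimate holds was counted on some computed cases of the class; for further cases it may hold less often.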